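Drawn out, the reaction is `Br[C:2]([CH:6]=[CH2:5])=[CH2:4].Fc1cc(F)cc(C[CH:9]=[O:7])c1>>Fc1cc(F)cc(C[C@H:9]2[CH2:5][CH:6]=[C:2](Br)[CH2:4][O:7]2)c1`. The diene `[CH2:5]=[CH:6][C:2](=[CH2:4])Br` carries a bromine on C2, and its counterpart `[CH2:5]=[CH:6][C:2](=[CH2:4])F` carries a fluorine on the same atom. The aldehyde `[O:7]=[CH:9]Cc1cc(F)cc(F)c1` is the partner of both, and nothing else differs between the two members. Two bonds form, C5-C9 and C4-O7, and a six-membered ring closes through O7. C2-C4, C5-C6 and C9-O7 each drop to a single bond, and C6-C2 rises to a double bond. The halogen stands on neither of the atoms of the diene that take a new bond: C2 is bonded to C4 and to C6, one atom away from the end that meets O7.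

What should the swap do to the barrier? The forecaster reasoned that bromine would pull less through the sigma framework than fluorine. That would leave the bromo diene a somewhat better donor toward the carbonyl. The forecaster argued that the pi donation of fluorine would be partly cancelled by its inductive pull on the same atoms. Polarizable bromine should also find attractive contact with the arm of the aldehyde in the endo arrangement, a contact that fluorine could not offer. The forecaster concluded that the bromo member would have the lower barrier, and it guessed a size for the gap.

The level is ωB97M-V/def2-TZVP//B3LYP-D3(BJ)/def2-SVP in the gas phase, the energies are given in electronic energy and a barrier is counted from the separated molecules, unless something else is named. On the direction of the effect, the blind forecast that the bromo member would have the lower barrier holds: the barrier in electronic energy above the separated molecules at ωB97M-V/def2-TZVP//B3LYP-D3(BJ)/def2-SVP in the gas phase for the bromo member, 24.1 kcal/mol, is lower than that for the fluoro member, 26.6 kcal/mol. The blind forecast of 1.2 kcal/mol for the gap by which the bromo member would lie below the other, both barriers taken in electronic energy above the separated molecules at ωB97M-V/def2-TZVP//B3LYP-D3(BJ)/def2-SVP in the gas phase, came out 1.3 kcal/mol too small, which counts as a hit. For the pair as a whole, the barrier in electronic energy above the separated molecules at ωB97M-V/def2-TZVP//B3LYP-D3(BJ)/def2-SVP in the gas phase of the fluoro member lies 2.5 kcal/mol above that of the bromo member.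

What differs at the two transition states? Charges are IAO charges and bond orders are Wiberg bond orders in the IAO basis, at B3LYP-D3(BJ)/def2-SVP. The halogen stands next to C4, and C4 is the carbon that meets O7. The bond to look at is C4-O7. In the optimised structures, C4-O7 at the transition state of the fluoro member, 2.07 Å, is longer than that bond at the transition state of the bromo member, 2.03 Å. The other new bond is C5-C9, at the diene end reached from C2 through C6. Here C5-C9 at the transition state of the fluoro member, 2.00 Å, is shorter than that bond at the transition state of the bromo member, 2.06 Å.

How do the two bonds stand within a member? For the fluoro diene, C5-C9 is further along than C4-O7 at the transition state of the fluoro member. The transition state is central in both members.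

Which reacting atom differs in charge? The charge on C4 at the transition state of the fluoro member, -0.17 e, is more negative than that at the transition state of the bromo member, -0.13 e. For the remaining reacting atoms, the two members are about the same in the charge on C5, the charge on C9 and the charge on O7, all at the transition state.

Where does each member end? The products are `Fc1cc(F)cc(C[C@H:9]2[CH2:5][CH:6]=[C:2](Br)[CH2:4][O:7]2)c1` and `F[C:2]1=[CH:6][CH2:5][C@@H:9](Cc2cc(F)cc(F)c2)[O:7][CH2:4]1`, with the halogen still on C2. The reaction energy in electronic energy between the separate, relaxed molecules of the two sides at ωB97M-V/def2-TZVP//B3LYP-D3(BJ)/def2-SVP in the gas phase for the fluoro member, -27.9 kcal/mol, is higher than that for the bromo member, -30.4 kcal/mol.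

How far does the gap hang on the method? The barrier in electronic energy above the separated molecules at B3LYP-D3(BJ)/def2-SVP in the gas phase for the fluoro member, 19.4 kcal/mol, is higher than that for the bromo member, 17.1 kcal/mol.

Does the C5-C9 distance at the transition state go along with the barrier here?

In this pair the lower barrier in electronic energy above the separated molecules at ωB97M-V/def2-TZVP//B3LYP-D3(BJ)/def2-SVP in the gas phase goes with the longer C5-C9 distance at the transition state.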